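Notes to self on `C1CC1[c:6]1[cH:2][cH:4][cH:5][c:9]([O:13][CH2:11][CH:10]=[CH2:12])[cH:7]1>>C1CC1[C:6]1=[CH:2][CH:4]=[CH:5][C:9](=[O:13])[C@@H:7]1[CH2:12][CH:10]=[CH2:11]`. Start with what sits where. The reactant `[CH2:12]=[CH:10][CH2:11][O:13][c:9]1[cH:5][cH:4][cH:2][c:6](C2CC2)[cH:7]1` is a benzene ring carrying an allyl ether on C9 and a cyclopropyl group on C6. C7 is the ring carbon between these two, so it has the ether carbon C9 on one side and the cyclopropyl-bearing C6 on the other. The allyl chain runs O13, C11, C10, C12, and neither alkene carbon carries a substituent. In the step C7-C12 forms and O13-C11 breaks. C9-O13 rises to a double bond and C11-C10 rises to a double bond, while C10-C12 drops to a single bond. The atoms C7, C9, O13, C11, C10 and C12 make the six-membered ring of the transition state, which has the chair shape. The product `[CH2:11]=[CH:10][CH2:12][C@H:7]1[C:9](=[O:13])[CH:5]=[CH:4][CH:2]=[C:6]1C1CC1` is a cyclohexadienone with the allyl group on C7, now a carbon with four single bonds.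

The forecaster reasoned that the ether oxygen should ease the shift compared with an all-carbon case. It reasoned that breaking up the benzene ring would push the barrier above that of an aliphatic ether. The cyclopropyl group was expected to make hardly any difference. The unsubstituted allyl end should add neither a penalty nor a help in the chair. For the reaction energy the forecaster argued that the new carbonyl and the new carbon-carbon bond would about balance the cost of the broken benzene ring, so the dienone should end up slightly below the ether.

Convention for the energies: what follows is electronic energy at ωB97M-V/def2-TZVP on geometries from B3LYP-D3(BJ)/def2-SVP in the gas phase wherever nothing else is named, with each barrier counted from the reactant at its lowest located minimum. For this saddle point the calculation gives a barrier of 39.5 kcal/mol in electronic energy above the reactant at its lowest located minimum at ωB97M-V/def2-TZVP//B3LYP-D3(BJ)/def2-SVP in the gas phase. The blind forecast of 33.0 kcal/mol for the barrier in electronic energy above the reactant at its lowest located minimum at ωB97M-V/def2-TZVP//B3LYP-D3(BJ)/def2-SVP in the gas phase lies 6.5 kcal/mol under the calculated value. On the energy of the dienone against the ether, the blind forecast of -4.0 kcal/mol for the reaction energy in electronic energy between the separate, relaxed molecules of the two sides at ωB97M-V/def2-TZVP//B3LYP-D3(BJ)/def2-SVP in the gas phase lies 13.6 kcal/mol under the calculated value.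

Another starting point for the count is available too, and it yields a barrier of 38.9 kcal/mol in electronic energy above the minimum at the reactant end of the path at ωB97M-V/def2-TZVP//B3LYP-D3(BJ)/def2-SVP in the gas phase.

Next, other levels on the same geometries: keeping the structures of the saddle point and of the minima on both sides as B3LYP-D3(BJ)/def2-SVP gave them, the barrier in electronic energy above the reactant at its lowest located minimum in the gas phase is 33.7 kcal/mol at B3LYP-D3(BJ)/def2-SVP, 40.8 kcal/mol at M06-2X/def2-TZVP, 37.8 kcal/mol at ωB97X-D/6-311+G(d,p) and 39.5 kcal/mol at ωB97M-V/def2-TZVP. Against the geometry's own level, going from B3LYP-D3(BJ)/def2-SVP to M06-2X/def2-TZVP//B3LYP-D3(BJ)/def2-SVP, in electronic energy in the gas phase, raises the barrier, counted from the reactant at its lowest located minimum, by 7.1 kcal/mol. Likewise, going from B3LYP-D3(BJ)/def2-SVP to ωB97X-D/6-311+G(d,p)//B3LYP-D3(BJ)/def2-SVP, in electronic energy in the gas phase, raises the barrier, counted from the reactant at its lowest located minimum, by 4.1 kcal/mol.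

Solvent models come at the end. For acetonitrile, going from the gas phase to a conductor-like polarizable continuum model of acetonitrile at B3LYP-D3(BJ)/def2-SVP, in electronic energy, lowers the barrier, counted from the reactant at its lowest located minimum, by 1.7 kcal/mol. With the other acetonitrile model, going from the gas phase to the SMD (solvation model based on density) continuum model of acetonitrile at B3LYP-D3(BJ)/def2-SVP, in electronic energy, moves the barrier, counted from the reactant at its lowest located minimum, by 0.9 kcal/mol, which counts as about the same. For toluene, going from the gas phase to a conductor-like polarizable continuum model of toluene at B3LYP-D3(BJ)/def2-SVP, in electronic energy, moves the barrier, counted from the reactant at its lowest located minimum, by 0.9 kcal/mol, which counts as about the same. Finally, going from the gas phase to the SMD (solvation model based on density) continuum model of toluene at B3LYP-D3(BJ)/def2-SVP, in electronic energy, moves the barrier, counted from the reactant at its lowest located minimum, by 0.4 kcal/mol, which counts as about the same.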